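Trust the drawing, and nothing else yet: `Cc1ccc(N=[C:4]=[N:9]C)cc1.C[C:3](=[O:2])[OH:8]>>Cc1ccc(/N=[C:4](/[NH:9]C)[O:2][C:3](C)=[O:8])cc1`. On the left, C4 is the central carbon of the carbodiimide, with a nitrogen on each side. One of the two, N9, carries a methyl group; the other carries a benzene ring that has a methyl group para to that nitrogen. In the acid, C3 bears a methyl group, O2 is the carbonyl oxygen, and O8 is the oxygen that holds H8. On the right, O2 is bonded to both C3 and C4, the former H8 is bonded to N9, and O8 is the new carbonyl oxygen on C3. The nitrogen with the ring keeps its double bond to C4.

As drawn, from left to right, this step is an addition of a carboxylic acid to a carbodiimide over a ring of six, giving the O-acylisourea. Two bonds form, N9-H8 and C4-O2, and O8-H8 breaks. In the drawing, C3-O8 rises to a double bond, O2-C3 drops to a single bond, and N9-C4 drops to a single bond. The drawing lists these changes and leaves their sequence and their cost open.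

Any figure needs its terms stated plainly. Here the level is B3LYP-D3(BJ)/def2-SVP in the gas phase, energies are told in electronic energy and a barrier is measured from the complex of the two partners, save where something else is named. By bond order is meant the Wiberg bond order in the IAO basis, by charge the IAO charge.

How far apart are H8 and N9, and C4 and O2, at the opening point of the stretch? Once 3% of the stretch of the path in which the bonds change lies behind, the electronic energy at B3LYP-D3(BJ)/def2-SVP in the gas phase has come to 5.4 kcal/mol above the complex of the two partners; N9-H8 measures 1.66 Å (bond order 0.17), C4-O2 measures 2.49 Å (0.03), O8-H8 measures 1.01 Å (0.68).

Where on that stretch does the transition state lie? The transition state is reached at 37% of the stretch of the path in which the bonds change. How high does that saddle point stand? The calculation gives a barrier of 15.2 kcal/mol in electronic energy above the complex of the two partners at B3LYP-D3(BJ)/def2-SVP in the gas phase. Beside it stands a barrier of 17.7 kcal/mol in electronic energy above the complex of the two partners at ωB97M-V/def2-TZVP//B3LYP-D3(BJ)/def2-SVP in the gas phase. And judged by its bonds, is this transition state early, central or late? Judged by how far the bond changes have come at the transition state, 46% on average (under 40% early, over 60% late), the transition state is central; the per cent of the stretch says where it lies on the way, which is another measure.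

The path runs in one stage. Within it, does O8-H8 break in step with the forming N9-H8, or does one go ahead of the other? Along the path O8-H8 and N9-H8 change together. And what of C4-O2, the second new bond: does it keep pace with N9-H8? Along the path N9-H8 changes before C4-O2. By what point on the stretch has each new bond made half of its change? N9-H8 has made half of its change by 36% of the stretch of the path in which the bonds change, and C4-O2 has made half of its change by 55% of that stretch.

What do N9-H8, C4-O2 and O8-H8 look like at the midpoint of the stretch? Once 50% of the stretch of the path in which the bonds change lies behind, the electronic energy at B3LYP-D3(BJ)/def2-SVP in the gas phase has come to 13.2 kcal/mol above the complex of the two partners; N9-H8 measures 1.07 Å (bond order 0.68), C4-O2 measures 1.92 Å (0.41), O8-H8 measures 1.51 Å (0.19). The point at 50% of that stretch is not the path's end: its energy stands 20.4 kcal/mol above the minimum at the product end of the path. The step as a whole comes with a -7.2 kcal/mol reaction energy in electronic energy between the minima at the two ends of the path at B3LYP-D3(BJ)/def2-SVP in the gas phase.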